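At the reactant end of the path lies the lactone `O=[C:7]1[O:5][CH2:1][CH:6]=[CH:9][C@@H:8]1C1CC1`. It is a six-membered ring carrying a cyclopropyl group. Walking round the ring from the carbonyl, you meet C7, then the ring oxygen O5, then the methylene carbon C1, then the alkene carbons C6 and C9, and then C8, which carries the cyclopropyl group and closes back onto C7. As drawn, C8 is a stereocentre.

What comes out at the other end is two molecules: carbon dioxide, `O=[C:7]=[O:5]`, and the diene `[CH2:1]=[CH:6]/[CH:9]=[CH:8]\C1CC1`. As a synthetic chemist I read that as a ring cut in two places. The two bonds that break are C8-C7 and C1-O5. C8-C9 rises to a double bond, and C6-C1 rises to a double bond as well. O5-C7 also rises to a double bond, which gives C7 its second carbonyl and turns that part of the lactone into carbon dioxide. C9-C6 drops to a single bond and becomes the middle link of the diene. The stereocentre is gone in the diene, where C8 is an alkene carbon bearing the cyclopropyl group. The cyclopropyl ring itself comes through as drawn.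

Three things are open for anyone planning to lose carbon dioxide this way. How high is the barrier? Where along the path does the transition state stand? And do C8-C7 and C1-O5 go together, or one after the other?

To keep the account straight, barriers are counted from the minimum at the reactant end of the path; unless something else is named they are given in electronic energy, in the gas phase, at B3LYP-D3(BJ)/def2-SVP. In the same way, the bond orders are of Wiberg's kind, in the IAO basis and the charges are IAO charges.

Now to the path itself, and to the two ring bonds that have to go: 25% into the stretch of the path in which the bonds change, the electronic energy at B3LYP-D3(BJ)/def2-SVP in the gas phase stands at 32.0 kcal/mol above the minimum at the reactant end of the path; C8-C7 is 1.59 Å long (bond order 0.87), C1-O5 is 1.90 Å long (0.67).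

The next place to look is the top of the path, and the height of it comes with the first question. The lactone faces a 43.1 kcal/mol barrier in electronic energy above the minimum at the reactant end of the path at B3LYP-D3(BJ)/def2-SVP in the gas phase. A second treatment of the same structure comes to a 49.1 kcal/mol barrier in electronic energy above the minimum at the reactant end of the path at ωB97M-V/def2-TZVP//B3LYP-D3(BJ)/def2-SVP in the gas phase.

Where does that top stand? The transition state comes at 50% of the stretch of the path in which the bonds change. Judged by how far the bond changes have come, the transition state is central.

At the top there are two ring bonds to compare, one to the carbonyl carbon and one to the methylene carbon. Which of them has gone further? At the transition state, C1-O5 is further along than C8-C7.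

Now the whole path, for the same pair of bonds. C1-O5 reaches half of its change at 40% of the stretch of the path in which the bonds change, and C8-C7 reaches half of its change at 58% of that stretch. On the question of sequence, along the path C8-C7 lags behind C1-O5.

Then follow the same two bonds on toward the carbon dioxide and the diene, and look at what still joins these two molecules: 96% into the stretch of the path in which the bonds change, the electronic energy at B3LYP-D3(BJ)/def2-SVP in the gas phase stands at 19.6 kcal/mol above the minimum at the reactant end of the path; C8-C7 is 2.33 Å long (bond order 0.09), C1-O5 is 2.43 Å long (0.03).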